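In `C=C(C)[N:3](O)[O:6][CH3:4]>>C=C(C)[N+:3](O)([O-:6])[CH3:4]`, the bond C4-N3 has to be made and the bond C4-O6 has to be broken. A carbon-nitrogen bond forms and a carbon-oxygen bond breaks: this step and the other members of its class, steps that start from one molecule, taken from two public data sets and computed anew, share this pattern of bonds. In the steps of one class the same bonds change and the same ones share an atom; the members have at most 10 non-hydrogen atoms. The reactant is an uncharged open-chain molecule of seven non-hydrogen atoms: four carbons, one nitrogen and two oxygens. N3 has three single bonds: one to a hydroxyl oxygen, one to O6, and one to an alkene carbon that also bears a methyl group and is double-bonded to a terminal methylene carbon. O6 has two bonds, to N3 and to C4, and C4 carries three hydrogens. C4 is the atom common to the bond that forms and the bond that breaks, and N3 and O6, at the other ends of those two bonds, are directly bonded to each other. At the saddle point the reacting atoms C4, N3 and O6 form a ring of three atoms. In the product N3 bears the new bond C4-N3 and a formal positive charge, while O6, now bonded to N3 alone, bears a formal negative charge. Geometries from B3LYP-D3(BJ)/def2-SVP; on them electronic energies in the gas phase, barriers from the minimum at the reactant end of the path. Between B3LYP-D3(BJ)/def2-SVP and ωB97M-V/def2-TZVP this step's barrier moves by -0.9 kcal/mol: from 71.0 kcal/mol to 70.1 kcal/mol. That move has a median of -0.6 kcal/mol in its class (120 steps computed alike) and runs from -2.1 kcal/mol to +3.6 kcal/mol in eight of ten: this step lies inside that span. The class's median move, -0.6 kcal/mol, is smaller than the allowance, so it is the allowance that counts; the barrier at ωB97M-V/def2-TZVP of a next step computed alike is estimated by its barrier at B3LYP-D3(BJ)/def2-SVP with the class's median added, give or take 4.2 kcal/mol: in the class itself that held for eight of ten or more of the steps. Taken as it is, this step's barrier at B3LYP-D3(BJ)/def2-SVP misses the one at ωB97M-V/def2-TZVP by 0.9 kcal/mol; the class's median added gives a sum of 70.4 kcal/mol, 0.3 kcal/mol away: within the allowance. This step is itself among the 120 steps counted.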